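How far apart do two calculations put the barrier of this step, and what do I allow for on a next step of its kind?

Let us begin with the structures as drawn, and with what sits at each reacting atom: `Fc1ccccc1[C:6]#[N+:5][S-:2].O=C[CH:7]=[CH2:1]>>O=C[C@H:7]1[S:2][N:5]=[C:6](c2ccccc2F)[CH2:1]1`. The step drawn here, read from left to right, is a 1,3-dipolar cycloaddition of a nitrile sulfide to an alkene.

On the left stands the nitrile sulfide, with three reacting atoms in a chain: C6, N5 and S2. C6 carries a phenyl ring, and that ring has a fluorine on the carbon next to the point of attachment. A triple bond joins C6 to N5. N5 bears a formal positive charge. S2 closes the chain, carries no further group and bears a formal negative charge.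

The alkene partner brings two reacting atoms. C1 is a terminal methylene carbon with two hydrogens. C7 carries one hydrogen and a formyl group, and that formyl group reappears unchanged on the right.

Now read across the arrow. Two bonds form: C6-C1 joins the aryl-bearing carbon of the chain to the methylene end of the alkene, and S2-C7 joins the sulfur to the formyl-bearing carbon. C6-N5 drops to a double bond, and C1-C7 drops to a single bond. In the transition state of this step, the carbonyl of the formyl group is s-cis to the reacting C1-C7 double bond.

What is new on the right is a five-membered ring of three carbons, one nitrogen and one sulfur, and both formal charges are gone. C7 now bears the sulfur, the formyl group, C1 and one hydrogen, and it is a stereocentre as drawn.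

On geometries from B3LYP-D3(BJ)/def2-SVP throughout: electronic energies in the gas phase, with barriers from the complex of the two partners. From the separated molecules this step's barrier at B3LYP-D3(BJ)/def2-SVP reads 0.7 kcal/mol; they first bind to a complex 9.8 kcal/mol below them, and from that complex the barriers here are counted. The depth of the complex is no sharp number here: in a double-zeta basis close partners borrow each other's basis functions, and that lowers both the complex and the transition state by a few kcal/mol against the separated molecules. At B3LYP-D3(BJ)/def2-SVP this step's barrier is 10.5 kcal/mol, at B3LYP-D3(BJ)/def2-TZVP 10.3 kcal/mol: a move by -0.2 kcal/mol. For that change the class's median is +0.7 kcal/mol over 667 steps computed alike; eight of ten lie between +0.1 kcal/mol and +1.1 kcal/mol; this step lies under the lower end of that span. Add the class's median to a barrier at B3LYP-D3(BJ)/def2-SVP: in eight of ten or more of these steps the sum lay within 0.6 kcal/mol of the barrier at B3LYP-D3(BJ)/def2-TZVP; on a next step of the class allow for as much. For this step the sum did not come within the allowance: 11.2 kcal/mol, 0.9 kcal/mol from its barrier at B3LYP-D3(BJ)/def2-TZVP; with nothing added the two barriers lie 0.2 kcal/mol apart; this step is one of the 667 steps counted.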